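The forecaster thought at once of a cycloaddition in which both new bonds would be made over one transition state. Drawn out, the reaction is `N#C[C:6]#[N+:2][O-:1].O=C1CCC[CH:9]=[C:3]1Cl>>N#C[C:6]1=[N:2][O:1][C@:3]2(Cl)C(=O)CCC[C@H:9]12`. The three-atom unit O1, N2, C6 carries a cyano group on C6. The alkene C9-C3 sits in a six-membered ring next to a ketone, with a chlorine atom on C3. C6-C9 forms and O1-C3 forms, and the product is a bicycle in which a new five-membered ring shares an edge with the old six-membered one.

For the height of the barrier, the forecaster reasoned that the cyano group would pull electron density out of the three-atom unit. It reasoned that this should slow one kind of orbital control and help the opposite kind, so that the two effects would roughly cancel. The forecaster argued that the chlorine would make the carbon-oxygen bond harder to build, and that joining two molecules into one would cost entropy. The barrier was expected to fall in the ordinary range for additions of this type.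

For the geometry, the forecaster pictured an uneven transition state. It mistook C6 for the nucleophilic end of its unit, which in a nitrile oxide is the oxygen, and thought that C6 would reach the open carbon C9 readily. The oxygen end was expected to trail, because the forecaster judged O1, on that mistaken premise, the less reactive terminus, and judged C3 the less accessible carbon. Bond making as a whole was expected to be moderate, so the forecaster guessed a central transition state.

Now to the calculation, and to names for the two molecules: partner A is `N#C[C:6]#[N+:2][O-:1]`, which bears O1, N2 and C6, and partner B is `O=C1CCC[CH:9]=[C:3]1Cl`, which bears C3 and C9. The optimised saddle point has the reacting atoms in a ring of five atoms and shows a single imaginary frequency of 409i cm-1. Within that vibration, C6-C9 makes up 78% of the stretching of the two forming bonds in the imaginary mode. The carbon-carbon contact comes out as a C6-C9 distance of 2.14 Å at the transition state, against a C6-C9 distance of 1.51 Å at the product end of the path. On this length, the blind forecast of 2.15 Å for C6-C9 at the transition state came out 0.01 Å too long, which counts as a hit. The oxygen end shows an O1-C3 distance of 2.50 Å, on its way to an O1-C3 distance of 1.43 Å at the product end of the path. The blind forecast of 2.45 Å for O1-C3 at the transition state came out 0.05 Å too short, which counts as a hit.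

Distances tell only part of how much bonding is there. A word on definitions: bond orders are Wiberg bond orders in the IAO basis and charges are IAO charges, at B3LYP-D3(BJ)/def2-SVP. By that measure the bond order of C6-C9 at the transition state, 0.32, is larger than that of O1-C3, 0.15. Put as progress, C6-C9 has made 33% of its change in bond order at the transition state, and O1-C3 has made 16% of its change in bond order. For the pair, the two forming bonds have made 25% of their change in bond order on average. As to where the saddle point lies along the path: the blind forecast that the transition state would be central does not hold: the saddle point is early.

The flow of electrons between the two molecules can be read from the frontier orbitals, where the gap from the HOMO of partner B to the LUMO of partner A at B3LYP-D3(BJ)/def2-SVP, 4.7 eV, is smaller than the gap from the HOMO of partner A to the LUMO of partner B at B3LYP-D3(BJ)/def2-SVP, 6.6 eV. At the saddle point itself, partner A has taken up 0.08 e of charge at the transition state.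

That leaves the energies, and their convention comes in here: barriers are counted from the separated molecules; unless something else is named they are given in free energy (low modes after Grimme, 1 atm), in the gas phase, at ωB97M-V/def2-TZVP//B3LYP-D3(BJ)/def2-SVP. Looking at the two molecules as they are bent at the saddle point, the electronic distortion energy of partner B at B3LYP-D3(BJ)/def2-SVP in the gas phase, 5.1 kcal/mol, is smaller than that of partner A, 20.2 kcal/mol. Set against these costs is an electronic interaction energy of -16.2 kcal/mol between the two distorted partners at the transition state at B3LYP-D3(BJ)/def2-SVP in the gas phase. What remains is a 9.0 kcal/mol barrier in electronic energy above the separated molecules at B3LYP-D3(BJ)/def2-SVP in the gas phase. Beyond the saddle point the ring closure ends at a -31.9 kcal/mol reaction energy in free energy (low modes after Grimme, 1 atm) between the separate, relaxed molecules of the two sides at ωB97M-V/def2-TZVP//B3LYP-D3(BJ)/def2-SVP in the gas phase. A surrounding medium was also tried, and going from the gas phase to the SMD (solvation model based on density) continuum model of acetonitrile at B3LYP-D3(BJ)/def2-SVP, in electronic energy, moves the barrier, counted from the separated molecules, by 0.8 kcal/mol, which counts as about the same. For the number a chemist wants to know, the calculation arrives at a 25.1 kcal/mol barrier in free energy (low modes after Grimme, 1 atm) above the separated molecules at ωB97M-V/def2-TZVP//B3LYP-D3(BJ)/def2-SVP in the gas phase. Against that value, the blind forecast of 22.0 kcal/mol for the barrier in free energy (low modes after Grimme, 1 atm) above the separated molecules at ωB97M-V/def2-TZVP//B3LYP-D3(BJ)/def2-SVP in the gas phase came out 3.1 kcal/mol too low.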